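A: Start with the drawing, `CO[C:2](=[CH2:5])[O:1][CH2:3]/[CH:7]=[CH:9]/C1OCCO1`. C2 bears O1, a methoxy group and a double bond to the methylene end C5. O1 is joined to C3, a methylene carbon, and C3 leads on to the double bond between C7 and C9. C9 carries a five-membered ring with two oxygens, attached through the ring carbon that stands between those oxygens. C5 carries nothing but its two hydrogens.

B: What has to change?

A: The whole change is `CO[C:2](=[CH2:5])[O:1][CH2:3]/[CH:7]=[CH:9]/C1OCCO1>>CO[C:2]([CH2:5][C@@H:9](C1OCCO1)[CH:7]=[CH2:3])=[O:1]`. C5-C9 forms and O1-C3 breaks. C2-O1 rises to a double bond, C3-C7 rises to a double bond, C5-C2 drops to a single bond and C7-C9 drops to a single bond. The product is `[CH2:3]=[CH:7][C@@H:9]([CH2:5][C:2](=[O:1])OC)C1OCCO1`, with the carbonyl of its ester group at C2.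

B: So where is the fork, if both paths make and break the same bonds?

A: In the shape of the transition state. C5, C2, O1, C3, C7 and C9 close a ring of six atoms at the transition state, and that ring is a chair on one path and a boat on the other. Both paths run from the same reactant to the same product.

B: What would one have guessed from the structures alone, before any energy?

A: The forecaster reasoned that the boat would bring the ends of the array into eclipsing contact. It thought that the hydrogens and the methoxy group near C5 and C2 would be pushed toward the hydrogens and the ring substituent near C7 and C9 in the boat. The forecaster reasoned that the ring on C9 would sit clear of the methoxy end in the chair. It judged that nothing on C5 would push the system toward the boat. The forecaster expected that the chair path would have the lower barrier, and it guessed a size for the gap as well. Unless something else is named, an energy here is an electronic energy at ωB97M-V/def2-TZVP on geometries from B3LYP-D3(BJ)/def2-SVP in the gas phase, and a barrier is counted from the reactant at its lowest located minimum. For the two barriers, the blind forecast that the chair path would have the lower barrier holds: the barrier in electronic energy above the reactant at its lowest located minimum at ωB97M-V/def2-TZVP//B3LYP-D3(BJ)/def2-SVP in the gas phase on the chair path, 24.5 kcal/mol, is lower than that on the boat path, 26.5 kcal/mol. The blind forecast of 3.0 kcal/mol for the gap by which the chair path would lie below the other, both barriers taken in electronic energy above the reactant at its lowest located minimum at ωB97M-V/def2-TZVP//B3LYP-D3(BJ)/def2-SVP in the gas phase, came out 1.0 kcal/mol too large, which counts as a hit.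

B: Put the two paths side by side for me.

A: Side by side, the barrier in electronic energy above the reactant at its lowest located minimum at ωB97M-V/def2-TZVP//B3LYP-D3(BJ)/def2-SVP in the gas phase of the boat path lies 2.0 kcal/mol above that of the chair path. The chair path is favoured over the boat path, of the paths computed.

B: Does the method used for the geometries separate the two barriers too?

A: The barrier in electronic energy above the reactant at its lowest located minimum at B3LYP-D3(BJ)/def2-SVP in the gas phase on the chair path, 19.8 kcal/mol, and that on the boat path, 19.8 kcal/mol, are about the same.

B: And the other end of each path?

A: Both end in the same molecule. The reaction energy in electronic energy between the separate, relaxed molecules of the two sides at ωB97M-V/def2-TZVP//B3LYP-D3(BJ)/def2-SVP in the gas phase on the chair path, -37.7 kcal/mol, and that on the boat path, -37.7 kcal/mol, are about the same.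

B: What of the charges on the atoms that react?

A: For those, the charges are IAO charges and the bond orders are of Wiberg's kind, in the IAO basis, at B3LYP-D3(BJ)/def2-SVP. The two paths are about the same in the charge on C5, the charge on O1, the charge on C3 and the charge on C9, all at the transition state.

B: Then turn to the two bonds that form and break. What does the chair transition state look like?

A: The optimised chair structure has 2.43 Å for C5-C9 and 1.83 Å for O1-C3 at the chair transition state.

B: And the boat?

A: That saddle point has 2.55 Å for C5-C9 and 1.90 Å for O1-C3 at the boat transition state. At the boat transition state, C5-C9 is less advanced than O1-C3.

B: Where do the two saddle points stand on the way from reactant to product?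

A: The transition state is early in both paths.

B: Take O1-C3 across the two paths.

A: O1-C3 at the boat transition state, 1.90 Å, is longer than that bond at the chair transition state, 1.83 Å.

B: Does the C5-C9 distance at the transition state go along with the barrier here?

A: In this pair the lower barrier in electronic energy above the reactant at its lowest located minimum at ωB97M-V/def2-TZVP//B3LYP-D3(BJ)/def2-SVP in the gas phase goes with the shorter C5-C9 distance at the transition state.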